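How much does it cost this radical to close its ring? Look at the reaction as drawn: `c1(ccc(OCc2ccccn2)cc1)C(N(C[CH:1]=[CH2:6])c1[c:9]c(c(cc1C)C)-c1cn(cn1)C)=O>>c1c(c([c:9]2c(c1C)N(C(c1ccc(OCc3ncccc3)cc1)=O)C[C@@H:1]2[CH2:6])-c1ncn(C)c1)C`. What happens here is an attack of an aryl radical on an allyl group that closes a five-membered ring.

Begin with what you can read off the structures. C9 is the ring carbon with the open valence. Its two neighbours in that ring carry a nitrogen on one side and a methylimidazole ring on the other. The nitrogen holds the allyl group, where a double bond joins C1 and C6, and also an amide carbonyl attached to a benzene ring bearing a pyridylmethoxy group.

What has to change? C1-C9 forms as a new bond, C6-C1 falls to a single bond, and in the product the radical sits on C6, a methylene end. No bond breaks.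

Now ask yourself about the transition state. How far apart are C1 and C9 there? The computed structure has C1-C9 of length 2.29 Å at the transition state, and the product has a C1-C9 separation of 1.52 Å at the path's end. And the double bond, how long is it in each picture? You see a C6-C1 distance of 1.32 Å at the path's reactant end, a C6-C1 distance of 1.35 Å at the saddle point and a C6-C1 distance of 1.48 Å at the path's product end.

Now for the cost. Both geometries and energies come from a neural network potential, OrbMol v2. Barriers start from the minimum on the reactant side, as gas-phase free energy (298 K and 1 atm, low modes treated after Grimme). How high is the climb to the transition state? The computation finds a 3.9 kcal/mol barrier. And where does the step finish? For the whole step you get a -30.7 kcal/mol reaction energy, between the two end minima. The path was traced from a single starting conformer. The potential imitates ωB97M-V in def2-TZVPD.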